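Take the reaction as drawn: `[H]/[N:4]=[CH:7]/[C:1](=O)[N:8](C)[CH3:6]>>C/[N:8]=[C:1]([O-])/[CH:7]=[NH+:4]\[CH3:6]`. Look first at what sits on the reacting atoms. N8 carries two methyl groups, and one of them is C6. N8 also sits on the carbonyl carbon C1, the carbon of an amide group. Next to C1 stands C7, a carbon with one hydrogen, and C7 is double-bonded to N4, which bears a hydrogen of its own. On the other side of the arrow, C6 sits on N4, the oxygen on C1 bears a formal negative charge, and N4 bears a formal positive one. So what has to happen? C6-N4 forms, C6-N8 breaks, N8-C1 rises to a double bond, and the bond from C1 to oxygen drops to a single bond. One methyl group travels from N8 to N4 across the chain N8, C1, C7, N4.

What would you forecast from this drawing alone? The forecaster pictured C6 passing between the two nitrogens in a cyclic arrangement, and it reasoned that this constraint should make the transfer costly. The forecaster reasoned that the amide nitrogen would be a poor leaving group. The forecaster expected the charge-separated product to lie above the neutral reactant, so the transition state should resemble the product. The forecaster argued that N4 would be a weak nucleophile at long range, so C6-N8 should change before C6-N4. The forecaster expected no intermediate, so the motion should run as one continuous stage through one transition state. The forecaster judged that the barrier should combine the cost of the constrained transfer with the penalty of separating the charges.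

Now follow the calculation along the path. The level is B3LYP-D3(BJ)/def2-SVP in the gas phase and the energies are given in electronic energy, unless something else is named; a barrier is counted from the minimum at the reactant end of the path. Bond orders are Wiberg bond orders in the IAO basis.

Where does C6 stand between N8 and N4? 3% into the stretch of the path in which the bonds change, the electronic energy at B3LYP-D3(BJ)/def2-SVP in the gas phase stands at 35.3 kcal/mol above the minimum at the reactant end of the path; C6-N4 is 2.38 Å long (bond order 0.04), C6-N8 is 1.75 Å long (0.90).

Where does the transition state lie? The transition state lies at 56% of the stretch of the path in which the bonds change.

Return now to C6 and its two nitrogens. 56% into the stretch of the path in which the bonds change, the electronic energy at B3LYP-D3(BJ)/def2-SVP in the gas phase stands at 78.4 kcal/mol above the minimum at the reactant end of the path; C6-N4 is 2.01 Å long (bond order 0.46), C6-N8 is 2.13 Å long (0.43). At 56% of that stretch the path is not yet at its end: the energy there lies 48.1 kcal/mol above the minimum at the product end of the path. The calculation gives a reaction energy in electronic energy between the minima at the two ends of the path at B3LYP-D3(BJ)/def2-SVP in the gas phase that comes to 30.3 kcal/mol.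

How high is the barrier? The climb comes out as a 78.4 kcal/mol barrier in electronic energy above the minimum at the reactant end of the path at B3LYP-D3(BJ)/def2-SVP in the gas phase. Beside it stands an 80.3 kcal/mol barrier in electronic energy above the minimum at the reactant end of the path at ωB97M-V/def2-TZVP//B3LYP-D3(BJ)/def2-SVP in the gas phase.

On the height, the blind forecast of 50.0 kcal/mol for the barrier in electronic energy above the minimum at the reactant end of the path at B3LYP-D3(BJ)/def2-SVP in the gas phase came out 28.4 kcal/mol too low. For the place of the saddle point on the path, the blind forecast that the transition state would be late does not hold: judged by how far the bond changes have come, the transition state is central. The forecast that C6-N8 would change before C6-N4 along the path has the numbers leaning for it: they put the breaking of C6-N8 ahead, though not by enough on every measure for a firm call. As for the shape of the path, the forecast that the path would run in one stage holds: the path has a single stage.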